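Take this reaction: `C[S@:2](=O)[O:6][CH2:8][C:4](c1ccccc1F)=[CH2:9]>>C[S@@:2](=O)([CH2:9][C:4](c1ccccc1F)=[CH2:8])=[O:6]`. The step drawn here, read from left to right, is a [2,3] rearrangement of an allyl sulfinate to an allyl sulfone. What sits on the reacting atoms as drawn? S2 carries a methyl group and a doubly bonded oxygen, and a single bond joins it to O6. O6 is bonded to the methylene carbon C8, and C8 is joined to C4. C4 bears an ortho-fluorophenyl group and a double bond to the terminal methylene carbon C9. Which bonds must change? Compare the two sides and you find that C9-S2 forms and C8-O6 breaks. At the saddle point, S2, O6, C8, C4 and C9 form a ring of five atoms. And what is new in the product? C9-C4 drops to a single bond, C4-C8 rises to a double bond, and O6-S2 gains double-bond character. S2 now bears two doubly bonded oxygens, the methyl group and C9, and C8 is the terminal methylene carbon on C4. Gas phase, electronic energies, barriers from the reactant at its lowest located minimum; the geometries come from B3LYP-D3(BJ)/def2-SVP. 37.0 kcal/mol at B3LYP/def2-SVP, 35.4 kcal/mol at B3LYP-D3(BJ)/def2-SVP: this step's barrier moves by -1.6 kcal/mol between the two. For that change the class's median is -1.1 kcal/mol over 38 steps computed alike; eight of ten lie between -2.2 kcal/mol and -0.3 kcal/mol; this step lies inside that span. What carries over to a next step computed alike is the barrier at B3LYP/def2-SVP plus the class's median, with an allowance of 1.1 kcal/mol, as an estimate of the barrier at B3LYP-D3(BJ)/def2-SVP: the sum lay that near in eight of ten or more of the steps counted. If nothing is added, this step's barrier at B3LYP/def2-SVP is 1.6 kcal/mol off the one at B3LYP-D3(BJ)/def2-SVP; once the median is added the distance is 0.5 kcal/mol (the sum: 35.9 kcal/mol): within the allowance. This step does not belong to the 38 steps counted.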